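In `C/[CH:7]=[CH:4]/[CH:5]=[CH2:9].N#C[C:6]#[C:1]C#N>>C[C@H:7]1[CH:4]=[CH:5][CH2:9][C:6](C#N)=[C:1]1C#N`, a methyl group sits on C7, at one end of the diene's run of C7, C4, C5 and C9, and the opposite end, C9, is a plain methylene end. On the alkyne, C6 and C1 each bear a cyano group. The step drawn here, read from left to right, is a Diels-Alder reaction with an alkyne as the dienophile. The left side has two molecules, the diene `[CH2:9]=[CH:5]/[CH:4]=[CH:7]/C` and the alkyne `N#C[C:6]#[C:1]C#N`. The right side has one molecule, `C[C@H:7]1[CH:4]=[CH:5][CH2:9][C:6](C#N)=[C:1]1C#N`, built on a ring of six carbon atoms that runs C7, C4, C5, C9, C6, C1 and back to C7. Two new carbon-carbon bonds appear on the product side: C9-C6 forms at the methylene end, and C7-C1 forms at the carbon with the methyl group. In the diene part, C4-C7 drops to a single bond, C9-C5 drops to a single bond, and C5-C4 rises to a double bond. C6-C1, a triple bond in the alkyne, is a double bond in the product. C7 has its methyl group, one hydrogen, C4 and C1 around it, and the product is drawn as a single mirror-image form at that carbon. Each reaction energy is taken between the separate, relaxed molecules of the two sides; the energies are electronic, in the gas phase; one set of geometries, optimised at B3LYP-D3(BJ)/def2-SVP, serves both levels. At B3LYP-D3(BJ)/def2-SVP this step's reaction energy is -65.2 kcal/mol; at B3LYP-D3(BJ)/def2-TZVP it is -60.1 kcal/mol; that is a shift of +5.1 kcal/mol. Within the class, over 121 counted steps, the same change of level shifts the reaction energy by +5.7 kcal/mol in the median, by +4.9 kcal/mol to +8.3 kcal/mol in eight of ten; this step, one of those counted, lies inside that span. With a further step of this class in hand, the class's rule gives its reaction energy at B3LYP-D3(BJ)/def2-TZVP as the one at B3LYP-D3(BJ)/def2-SVP plus 5.7 kcal/mol, give or take 2.6 kcal/mol (how far the span above reaches from its median); such a margin covers the move from one level to the other and says nothing of the error left at the second. This step by the rule: -65.2 kcal/mol plus 5.7 kcal/mol comes to -59.5 kcal/mol; the value computed at B3LYP-D3(BJ)/def2-TZVP is -60.1 kcal/mol; 0.6 kcal/mol apart, inside the margin.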